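Which groups sit on the reacting atoms of this step, and which bonds change between them?

Start from the drawing: `C[N:3]=[N+:6]=[N-:7].C[C:1]#[C:2]c1cccc(F)c1>>C[n:3]1[n:6][n:7][c:1](C)[c:2]1-c1cccc(F)c1`. As drawn, from left to right, this step is a 1,3-dipolar cycloaddition of an azide to an alkyne.

Take the groups on the reacting atoms. In the azide `C[N:3]=[N+:6]=[N-:7]`, a methyl group sits on N3, and the chain runs from N3 through N6, which carries the formal positive charge, to N7, which carries the formal negative charge and bears no substituent. In the alkyne `C[C:1]#[C:2]c1cccc(F)c1`, the triple bond joins C1 and C2. C1 bears a methyl group, and C2 bears a phenyl ring with fluorine at the meta position. Two bonds form: N3-C2 joins the methyl-bearing nitrogen to the aryl-bearing carbon, and N7-C1 joins the bare nitrogen end to the methyl-bearing carbon. The product `C[c:1]1[n:7][n:6][n:3](C)[c:2]1-c1cccc(F)c1` is a triazole, a five-membered ring of N3, N6, N7, C1 and C2, with the methyl group on N3 and the aryl group on C2 at neighbouring ring atoms. N3-N6 and N6-N7, drawn double in the azide, and C2-C1, drawn triple in the alkyne, are ring bonds of that product.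

The geometries are those optimised in the gas phase, and a solvent model enters by single-point energies on them; every barrier is taken from the separated molecules; the barriers told here are electronic energies, all at B3LYP-D3(BJ)/def2-SVP. For this step the calculation gives a barrier of 17.4 kcal/mol in a conductor-like polarizable continuum model of acetonitrile and of 16.7 kcal/mol in the SMD (solvation model based on density) continuum model of acetonitrile: the change of model shifts the barrier by -0.7 kcal/mol. Across the 465 steps counted in this class, the barrier shifts by a median of -1.1 kcal/mol, in eight of ten steps by -1.3 kcal/mol to -0.8 kcal/mol; this step, itself counted, lies above that span. For a further step that belongs to this class, take 1.1 kcal/mol off the value in the conductor-like model of acetonitrile, and the result estimates that step's barrier in the SMD model of acetonitrile, in most cases within 0.3 kcal/mol, the farthest that the span runs from its median; what the margin covers is the shift's spread among the counted steps, not a model's error. Taking this step as the case, 17.4 kcal/mol less 1.1 kcal/mol is 16.3 kcal/mol; the calculation in the SMD model of acetonitrile gives 16.7 kcal/mol, and that leaves 0.4 kcal/mol, outside the margin; had nothing been taken off, 0.7 kcal/mol would lie between the two.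

How often such an estimate holds was counted on some computed cases of the class; for further cases it may hold less often.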